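Question: how does the step `CC(C)(C)OC(=O)[C:3]([S:2][CH2:1][CH:5]=[CH2:8])=[CH2:9]>>CC(C)(C)OC(=O)[C:3](=[S:2])[CH2:9][CH2:8][CH:5]=[CH2:1]` run from its reactant end to its product end, and how high is its barrier?

C3 bears the tert-butyl ester group, is joined to S2 and is doubly bonded to the methylene end C9. On the other side of S2 stands the methylene C1, which is joined to C5, and C5 is doubly bonded to the methylene end C8. Reading the two sides of the arrow, the C9-C8 bond forms and the S2-C1 bond breaks. C3-S2 rises to a double bond, C9-C3 drops to a single bond, C1-C5 rises to a double bond and C5-C8 drops to a single bond. The step drawn here, read from left to right, is a Claisen-type [3,3]-sigmatropic rearrangement of an allyl vinyl or allyl aryl ether, sulfide or amine. The reacting atoms C1, S2, C3, C9, C8 and C5 form a ring of six atoms at the transition state, in the boat shape.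

From these structures one would expect a single cyclic transition state and no intermediate. The forecaster reasoned that the carbon-sulfur bond would be long and weak, so that S2-C1 should change before C9-C8. The forecaster judged that the reactant sulfide and the conjugated thiocarbonyl product would be of comparable stability, which should place the transition state at the centre of the path. The forecaster reasoned that the ester group and the sulfur should ease the climb, while a boat arrangement should cost extra through eclipsing.

Unless the sentence names something else, read every energy as electronic energy at B3LYP-D3(BJ)/def2-SVP in the gas phase and every barrier as measured from the minimum at the reactant end of the path. Here by bond order is meant the Wiberg bond order in the IAO basis.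

The bonds to watch on the climb are C9-C8 and S2-C1. 24% of the way along the stretch of the path in which the bonds change, the electronic energy at B3LYP-D3(BJ)/def2-SVP in the gas phase lies 16.6 kcal/mol above the minimum at the reactant end of the path; C9-C8 measures 2.54 Å (bond order 0.10), S2-C1 measures 2.11 Å (0.77).

Where does the transition state lie? The transition state lies at 51% of the stretch of the path in which the bonds change. The blind forecast that the transition state would be central holds: early or late is judged here by the bond orders: on average the two forming and breaking bonds have come 49% of their way at the transition state (early under 40%, late over 60%), which makes it central; the place on the way, in per cent of the stretch, is a second measure.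

Now the course of the path as a whole. The blind forecast that the path would run in one stage holds: the path runs in one stage.

Do the two drawn bonds change together or one after the other? C9-C8 reaches half of its change at 56% of the stretch of the path in which the bonds change, and S2-C1 reaches half of its change at 47% of that stretch. The blind forecast that S2-C1 would change before C9-C8 along the path has the numbers leaning in its favour: they put S2-C1 ahead, though not by enough on every measure for a firm call.

How high is the barrier? The calculation gives a 30.9 kcal/mol barrier in electronic energy above the minimum at the reactant end of the path at ωB97M-V/def2-TZVP//B3LYP-D3(BJ)/def2-SVP in the gas phase. The path itself carries a 24.0 kcal/mol barrier in electronic energy above the minimum at the reactant end of the path at B3LYP-D3(BJ)/def2-SVP in the gas phase. The blind forecast of 31.0 kcal/mol for the barrier in electronic energy above the minimum at the reactant end of the path at B3LYP-D3(BJ)/def2-SVP in the gas phase came out 7.0 kcal/mol too high.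

On the descent the atoms to watch are again C9, C8, S2 and C1. 73% of the way along the stretch of the path in which the bonds change, the electronic energy at B3LYP-D3(BJ)/def2-SVP in the gas phase lies 15.6 kcal/mol above the minimum at the reactant end of the path; C9-C8 measures 1.78 Å (bond order 0.80), S2-C1 measures 2.59 Å (0.15).

From the point at 73% of that stretch the energy has 17.2 kcal/mol yet to fall to the minimum at the product end of the path. The step has a -1.6 kcal/mol reaction energy in electronic energy between the minima at the two ends of the path at B3LYP-D3(BJ)/def2-SVP in the gas phase.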